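Notes to self: carbon monoxide loss, two cases.

The 3-chlorophenyl member: `Clc1cccc([C:8]2=[CH:3][C:10](=[O:9])[C:6](=[O:2])[O:5]2)c1>>Clc1cccc([C:8]([CH:3]=[C:10]=[O:9])=[O:5])c1.[C-:6]#[O+:2]`

The difluoromethyl member: `FC(F)[C:8]1=[CH:3][C:10](=[O:9])[C:6](=[O:2])[O:5]1>>FC(F)[C:8]([CH:3]=[C:10]=[O:9])=[O:5].[C-:6]#[O+:2]`

Taken from left to right as drawn, the one reaction is a loss of carbon monoxide from a furan-2,3-dione to an alpha-oxoketene and so is the other.

Same in both members: the reacting core and its labels. The left-hand side is one molecule, a five-membered ring of C8, C3, C10, C6 and O5, with carbonyl oxygen O9 on C10 and carbonyl oxygen O2 on C6. The right-hand side is two molecules: carbon monoxide, made of C6 and O2, and an open chain running O5, C8, C3, C10, O9. O5-C6 and C6-C10 break, so the ring is open and C6 has no link to the chain. The remaining changes are between atoms already bonded on the left. O5-C8 rises to a double bond, C10-C3 rises to a double bond, C3-C8 drops to a single bond, and C6-O2 is drawn as a triple bond on the right.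

The one changed group is the one on C8. The 3-chlorophenyl member has a benzene ring bonded through one ring carbon, with chlorine on the meta carbon, off the atoms whose bonds change. The difluoromethyl member has a carbon bearing two fluorines and one hydrogen. In each member the group sits directly on C8, an atom whose bonds change: on the left C8 is the ring carbon between O5 and C3, and on the right it is the carbonyl carbon of the chain.

The four numbers rest on the structures optimised in the gas phase; a reaction energy is, for both members, the difference between the separate, relaxed molecules of the two sides, left-hand side subtracted from right-hand side; a difference of 1.0 kcal/mol or less is too close to call; above that, the lower reaction energy is the more negative or less positive one; neither the kind of energy nor the level changes: each number is an electronic reaction energy at B3LYP-D3(BJ)/def2-SVP.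

In the gas phase the 3-chlorophenyl member shows a reaction energy of 21.8 kcal/mol, the difluoromethyl member one of 16.5 kcal/mol: a difference of 5.3 kcal/mol, and the difluoromethyl member lies lower.

The reaction energies in a conductor-like polarizable continuum model of toluene are 22.7 kcal/mol (the 3-chlorophenyl member) and 17.3 kcal/mol (the difluoromethyl member): a difference of 5.4 kcal/mol, and the difluoromethyl member lies lower.

Subtracting the 3-chlorophenyl member's reaction energy from the difluoromethyl member's gives the energy of a formal exchange: the difluoromethyl member's reaction forwards, the 3-chlorophenyl member's backwards.

The shifts from the gas phase to the conductor-like model of toluene are +0.9 kcal/mol (the 3-chlorophenyl member) and +0.8 kcal/mol (the difluoromethyl member); the difference was -5.3 kcal/mol and becomes -5.4 kcal/mol: a change of 0.1 kcal/mol.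

From 235 reactions of this class 341 pairs were formed and counted: the median sizes are 0.9 kcal/mol for the shift of a reaction energy and 0.2 kcal/mol for the change of a difference; in eight pairs out of ten the change stays at 0.5 kcal/mol or less; of 196 pairs with a lower member in the gas phase, that member is still the lower in the conductor-like model of toluene in 190, the other one in none, and the call is too close in 6; this pair was itself counted.

For a pair of the class that was not counted, take the difference as it stands in the gas phase and use that value in the conductor-like model of toluene: eight pairs out of ten stay within 0.5 kcal/mol; in 190 of the 196 ranked pairs the lower member stays the same; the 0.2 kcal/mol of a difference compares with 0.9 kcal/mol for a reaction energy on its own: at least double; the 0.5 kcal/mol reflects how the differences scatter, not how accurate the continuum model is.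

This pair: a change of 0.1 kcal/mol in the difference, within the 0.5 kcal/mol that covers eight pairs in ten; and the difluoromethyl member keeps the lower reaction energy from the gas phase to the conductor-like model of toluene.

How often such an estimate holds was counted on some computed cases of the class; for further cases it may hold less often.

On the same geometries the more reliable ωB97M-V/def2-TZVP gives gas-phase reaction energies of +13.8 kcal/mol for the 3-chlorophenyl member and +9.9 kcal/mol for the difluoromethyl member.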